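Start with what the drawing alone allows. In `C[Si](C)(C)C[SiH2:7][C:6](C)=[O:5]`, C6 carries a methyl group and a double bond to O5, and it is joined to Si7, which bears two hydrogens and a methylene link to a trimethylsilyl group. The step as drawn is `C[Si](C)(C)C[SiH2:7][C:6](C)=[O:5]>>C[Si](C)(C)C[SiH2:7][O:5][C:6]C`. As drawn, from left to right, this step is a 1,2-shift of silicon from carbon to oxygen in an acylsilane. Reading the two ends against each other, Si7-O5 forms, Si7-C6 breaks, and C6-O5 drops to a single bond. C6 ends up with two bonds, one to O5 and one to its methyl carbon.

What has to be known next? How high is the saddle point between these two ends, and what exactly does anyone mean by "the barrier"? A number means nothing until its terms are named. The level is ωB97M-V/def2-TZVP//B3LYP-D3(BJ)/def2-SVP in the gas phase and the energies are given in electronic energy, unless something else is named; a barrier is counted from the reactant at its lowest located minimum. On those terms, the calculation finds a 28.8 kcal/mol barrier in electronic energy above the reactant at its lowest located minimum at ωB97M-V/def2-TZVP//B3LYP-D3(BJ)/def2-SVP in the gas phase.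

Is that the figure to quote? Bring in zero-point energy and the step has a 27.9 kcal/mol barrier in electronic energy with zero-point energy above the reactant at its lowest located minimum at ωB97M-V/def2-TZVP//B3LYP-D3(BJ)/def2-SVP in the gas phase. Enthalpy is the next kind to ask about, and here the step shows a 27.6 kcal/mol barrier in enthalpy above the reactant at its lowest located minimum at ωB97M-V/def2-TZVP//B3LYP-D3(BJ)/def2-SVP in the gas phase. Free energy brings a 28.5 kcal/mol barrier in free energy (harmonic, 1 atm) above the reactant at its lowest located minimum at ωB97M-V/def2-TZVP//B3LYP-D3(BJ)/def2-SVP in the gas phase.

The soft vibrations deserve a separate question. The treatment of low modes after Grimme places each vibration's entropy between that of a harmonic oscillator and that of a free rotor, nearer the rotor the softer the vibration, while zero-point energy and enthalpy stay harmonic. Treated this way, the step has a 28.3 kcal/mol barrier in free energy (low modes after Grimme, 1 atm) above the reactant at its lowest located minimum at ωB97M-V/def2-TZVP//B3LYP-D3(BJ)/def2-SVP in the gas phase. The standard state remains to be tested. Changing it gives a 28.5 kcal/mol barrier in free energy (harmonic, 1 M) above the reactant at its lowest located minimum at ωB97M-V/def2-TZVP//B3LYP-D3(BJ)/def2-SVP in the gas phase. The Grimme treatment then has a 28.3 kcal/mol barrier in free energy (low modes after Grimme, 1 M) above the reactant at its lowest located minimum at ωB97M-V/def2-TZVP//B3LYP-D3(BJ)/def2-SVP in the gas phase.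

And what of the method itself, with the geometries left alone? Keeping the structures of the saddle point and of the minima on both sides as B3LYP-D3(BJ)/def2-SVP gave them, the barrier in electronic energy above the reactant at its lowest located minimum in the gas phase is 36.5 kcal/mol at B3LYP-D3(BJ)/def2-SVP, 32.4 kcal/mol at B3LYP-D3(BJ)/def2-TZVP, 33.4 kcal/mol at M06-2X/6-311+G(d,p), 36.1 kcal/mol at ωB97X-D/def2-SVP and 28.8 kcal/mol at ωB97M-V/def2-TZVP. How far does each stand from the level that produced those geometries? Set against B3LYP-D3(BJ)/def2-SVP, B3LYP-D3(BJ)/def2-TZVP//B3LYP-D3(BJ)/def2-SVP lowers the barrier, counted from the reactant at its lowest located minimum, by 4.1 kcal/mol, both in electronic energy in the gas phase. Set against B3LYP-D3(BJ)/def2-SVP, M06-2X/6-311+G(d,p)//B3LYP-D3(BJ)/def2-SVP lowers the barrier, counted from the reactant at its lowest located minimum, by 3.1 kcal/mol, both in electronic energy in the gas phase. Set against B3LYP-D3(BJ)/def2-SVP, ωB97X-D/def2-SVP//B3LYP-D3(BJ)/def2-SVP moves the barrier, counted from the reactant at its lowest located minimum, by 0.4 kcal/mol, which counts as about the same, both in electronic energy in the gas phase.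

One question is left: where does the step lead? The step has a reaction energy of 25.7 kcal/mol in electronic energy between the minima at the two ends of the path at ωB97M-V/def2-TZVP//B3LYP-D3(BJ)/def2-SVP in the gas phase. It also shows a reaction energy of 32.7 kcal/mol in electronic energy between the minima at the two ends of the path at B3LYP-D3(BJ)/def2-SVP in the gas phase.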